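`C[Si](C)(C)/[CH:4]=[CH:2]\[O:5][CH2:3]/[CH:6]=[CH:9]/C`

To make and to break: C4-C9 forms and O5-C3 breaks in `C[Si](C)(C)/[CH:4]=[CH:2]\[O:5][CH2:3]/[CH:6]=[CH:9]/C>>C[Si](C)(C)[C@H:4]([C@@H:9](C)[CH:6]=[CH2:3])[CH:2]=[O:5]`. Those are the only two bonds that appear or vanish; the other four changes are bonds that stay in place and alter their order. Walking along the reactant's chain makes them easy to find. C4 carries the trimethylsilyl group and a hydrogen and is double-bonded to C2. C2 carries a hydrogen and is tied to O5. O5 is tied to C3, a methylene carbon, C3 is tied to C6, and C6 is double-bonded to C9, which carries the methyl group. So the six reacting atoms run in one chain, C4, C2, O5, C3, C6, C9, with C4 and C9 at its ends. This makes the step a Claisen rearrangement of an allyl vinyl ether: one molecule in, one isomer out.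

Now the order changes. C2-O5 rises to a double bond, which gives the aldehyde group. C3-C6 rises to a double bond, which gives a vinyl group with C3 as its methylene end. C4-C2 drops to a single bond, and C6-C9 drops to a single bond. O5 goes from an ether oxygen between C2 and C3 to the carbonyl oxygen of the aldehyde.

The trimethylsilyl group stays on C4 and the methyl group stays on C9. In the product C4 holds the trimethylsilyl group, a hydrogen, C2 and C9, while C9 holds the methyl group, a hydrogen, C6 and C4. Both are stereocentres as drawn. In the reactant, the trimethylsilyl group and O5 stand cis across C4-C2, and C3 and the methyl group stand trans across C6-C9. Neither end of the step as drawn holds a ring. At the saddle point the six reacting atoms form a ring, and its shape is a boat.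

No structure was relaxed in a solvent: each number there rests on single points at the gas-phase geometries and is set against the gas phase; energies are electronic, at B3LYP-D3(BJ)/def2-SVP, the barrier counted from the minimum at the reactant end of the path; 0.5 kcal/mol or less counts as about the same. For this rearrangement the calculation gives a barrier of 31.0 kcal/mol in the gas phase. With the conductor-like model, acetonitrile lowers the barrier by 1.4 kcal/mol; toluene lowers it by 0.7 kcal/mol. With SMD, acetonitrile lowers the barrier by 0.9 kcal/mol; toluene lowers it by 0.3 kcal/mol: the second counts as about the same as in the gas phase. For each solvent the two continuum models, the conductor-like one and SMD, give barriers within 0.5 kcal/mol of each other. Charges are IAO charges. The labelled atoms are C2, C3, C4, C6, C9 and O5 as drawn, and the bonds changing at them are C4-C9, O5-C3, C2-O5, C3-C6, C4-C2 and C6-C9. The labelled atoms bear 0.19 e more charge, whatever its sign, at the transition state than at the reactant end of the path. In every 100 steps computed alike whose labelled atoms bear over 0.10 e more charge, signs aside, at the transition state, acetonitrile in the conductor-like model lowers the barrier in 64, raises it in 16 and leaves it about the same in 20: this step belongs to the 64 with the lower barrier; in SMD acetonitrile lowers this step's barrier.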